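`[H]/N=[C:5](\[O:9]C)[NH:7][C:4](=C)C`

Let us start with the ring in which the bonds change: at the saddle point the reacting atoms C4, N7, C5 and O9 form a ring of four atoms. We draw the reactant as `[H]/N=[C:5](\[O:9]C)[NH:7][C:4](=C)C`. C5 carries the methoxy oxygen O9, an imine nitrogen and the amine nitrogen N7. N7 in turn holds C4, the substituted carbon of the isopropenyl group. The methoxy group has to leave one carbon and arrive on the other. Reading the products, `C=[C:4](C)[O:9]C` and `N=[C:5]=[NH:7]`, we see what that takes. C4-O9 forms. N7-C4 breaks, and C5-O9 breaks as well. N7-C5 rises to a double bond, and that leaves the three-atom fragment with two double bonds at C5. One molecule becomes two, and all of it happens in the same step.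

Now the questions for the board. How high is the barrier for an exchange through that four-atom ring? What does the step cost or give back between its two end minima? And how far does each number depend on the level at which we evaluate it?

We need a convention for the energies, and here it is: barriers are counted from the minimum at the reactant end of the path; unless something else is named they are given in electronic energy, in the gas phase, at B3LYP-D3(BJ)/def2-SVP. All structures along this path, the saddle point and both minima, are optimised at that level; every other level is a single point on them.

For the climb out of the reactant minimum we obtain a barrier in electronic energy above the minimum at the reactant end of the path at B3LYP-D3(BJ)/def2-SVP in the gas phase that comes to 79.3 kcal/mol. Across the step the same calculation finds a reaction energy in electronic energy between the minima at the two ends of the path at B3LYP-D3(BJ)/def2-SVP in the gas phase that comes to 13.3 kcal/mol.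

Next we take the second of our three levels. There we have a barrier in electronic energy above the minimum at the reactant end of the path at B3LYP/def2-SVP//B3LYP-D3(BJ)/def2-SVP in the gas phase that comes to 79.8 kcal/mol. Set against the geometry's own level, going from B3LYP-D3(BJ)/def2-SVP to B3LYP/def2-SVP//B3LYP-D3(BJ)/def2-SVP, in electronic energy in the gas phase, moves the barrier, counted from the minimum at the reactant end of the path, by 0.4 kcal/mol, which counts as about the same. The two end minima are then separated by a reaction energy in electronic energy between the minima at the two ends of the path at B3LYP/def2-SVP//B3LYP-D3(BJ)/def2-SVP in the gas phase that comes to 11.0 kcal/mol.

The remaining level changes both parts of its name. On the board goes a barrier in electronic energy above the minimum at the reactant end of the path at ωB97M-V/def2-TZVP//B3LYP-D3(BJ)/def2-SVP in the gas phase that comes to 78.7 kcal/mol. For the step as a whole this comes with a reaction energy in electronic energy between the minima at the two ends of the path at ωB97M-V/def2-TZVP//B3LYP-D3(BJ)/def2-SVP in the gas phase that comes to 12.7 kcal/mol. As for the barrier's shift, going from B3LYP-D3(BJ)/def2-SVP to ωB97M-V/def2-TZVP//B3LYP-D3(BJ)/def2-SVP, in electronic energy in the gas phase, moves the barrier, counted from the minimum at the reactant end of the path, by 0.7 kcal/mol, which counts as about the same.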